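`C[C@@H:9]1[CH:4]=[CH:2][CH2:3][S:8]1(=O)=O`

How high is the barrier for this ring to lose sulfur dioxide, and how much does that number depend on the level of theory?

Start with the bonds. C9-S8 and C3-S8 have to break, and no new bond forms between atoms that were apart. The rest is a change of bond order along the carbon chain: C9-C4 rises to a double bond, C2-C3 rises to a double bond, and C4-C2 drops to a single bond.

Now look at the drawing of `C[C@@H:9]1[CH:4]=[CH:2][CH2:3][S:8]1(=O)=O`. It has a five-membered ring of C9, C4, C2, C3 and S8, with two oxygens on S8 and a methyl group on C9. S8 leaves with its two oxygens as `O=S=O`, and the four ring carbons remain as the diene `C=C/C=C\C`. One molecule goes in, and two come out.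

That leaves three open questions. How high does the saddle point lie above the reactant? What is the energy of the reaction? And what number does each level give for the same structures?

The saddle point and the minima on both sides were optimised at B3LYP-D3(BJ)/def2-SVP. Every other level here is a single point on those structures. For the energies, barriers are counted from the reactant at its lowest located minimum; unless something else is named they are given in electronic energy, in the gas phase, at B3LYP-D3(BJ)/def2-SVP.

The calculation gives a barrier in electronic energy above the reactant at its lowest located minimum at B3LYP-D3(BJ)/def2-SVP in the gas phase that comes to 22.7 kcal/mol. The reaction as a whole carries a reaction energy of 7.9 kcal/mol in electronic energy between the separate, relaxed molecules of the two sides at B3LYP-D3(BJ)/def2-SVP in the gas phase.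

Next, exchange the basis set alone and leave the functional as it is. That single point yields a barrier in electronic energy above the reactant at its lowest located minimum at B3LYP-D3(BJ)/def2-TZVP//B3LYP-D3(BJ)/def2-SVP in the gas phase that comes to 28.1 kcal/mol. Going from B3LYP-D3(BJ)/def2-SVP to B3LYP-D3(BJ)/def2-TZVP//B3LYP-D3(BJ)/def2-SVP, in electronic energy in the gas phase, raises the barrier, counted from the reactant at its lowest located minimum, by 5.4 kcal/mol. For the reaction, the same single points give a reaction energy of 12.3 kcal/mol in electronic energy between the separate, relaxed molecules of the two sides at B3LYP-D3(BJ)/def2-TZVP//B3LYP-D3(BJ)/def2-SVP in the gas phase.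

Now keep that basis set and exchange the functional. The saddle point then stands at a barrier in electronic energy above the reactant at its lowest located minimum at ωB97M-V/def2-TZVP//B3LYP-D3(BJ)/def2-SVP in the gas phase that comes to 37.5 kcal/mol. Going from B3LYP-D3(BJ)/def2-SVP to ωB97M-V/def2-TZVP//B3LYP-D3(BJ)/def2-SVP, in electronic energy in the gas phase, raises the barrier, counted from the reactant at its lowest located minimum, by 14.8 kcal/mol. Beside it comes a reaction energy of 17.6 kcal/mol in electronic energy between the separate, relaxed molecules of the two sides at ωB97M-V/def2-TZVP//B3LYP-D3(BJ)/def2-SVP in the gas phase.

The final level exchanges both the functional and the basis set. Here the calculation yields a barrier in electronic energy above the reactant at its lowest located minimum at ωB97X-D/6-311+G(d,p)//B3LYP-D3(BJ)/def2-SVP in the gas phase that comes to 33.1 kcal/mol, and for the reaction it has a reaction energy of 12.4 kcal/mol in electronic energy between the separate, relaxed molecules of the two sides at ωB97X-D/6-311+G(d,p)//B3LYP-D3(BJ)/def2-SVP in the gas phase. Going from B3LYP-D3(BJ)/def2-SVP to ωB97X-D/6-311+G(d,p)//B3LYP-D3(BJ)/def2-SVP, in electronic energy in the gas phase, raises the barrier, counted from the reactant at its lowest located minimum, by 10.4 kcal/mol.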